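A forecaster working blind has the structures of the step, `Cl[C:3]1=[CH:6][CH:7]=[CH:5]C1.CN(C)C(=O)[C:9]#[CH:1]>>CN(C)C(=O)[C:9]1=[CH:1][C@@H:5]2C[C@@:3]1(Cl)[CH:6]=[CH:7]2`, the bonds that change, the level and the medium, and no number of the calculation. The step drawn here, read from left to right, is a Diels-Alder reaction with an alkyne as the dienophile. Turning an acyl group about its bond to the alkyne carbon can give more than one saddle point, and only one of them is given here, so its barrier is not shown to be the lowest; a check of eight reactions of amide, aldehyde, trifluoromethyl ketone and diester alkynes (b3lyp-d3bj with def2-svp, up to five starts each) found two to four, the two lowest about the same in height on six, close on two. Partner A is `Cl[C:3]1=[CH:6][CH:7]=[CH:5]C1`, which bears C3, C5, C6 and C7, and partner B is `[CH:1]#[C:9]C(=O)N(C)C`, which bears C1 and C9.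

As drawn, C3 carries the chlorine and C9 the dimethylamide group, while C5 and C1 each carry a hydrogen. The five-membered ring of partner A holds C3, C6, C7, C5 and a methylene carbon, and that methylene becomes the bridge of the bicyclic product. Two new bonds form, C3-C9 and C5-C1. C3-C6 and C7-C5 drop to single bonds, C6-C7 rises to a double bond, and the triple bond C9-C1 becomes a double bond.

The forecaster reasoned that the dimethylamide group on C9 would pull electron density from the triple bond and make it a reasonable partner for the ring diene. It thought that an amide would activate the alkyne only moderately and that the chlorine on C3 would slow the diene slightly. The forecaster concluded that these effects would put the barrier somewhat above that of the unsubstituted parent case. The forecaster judged that C5 would be the more nucleophilic end of the diene and C1 the more electrophilic end of the alkyne, so that C5-C1 should be the shorter forming bond at the transition state. C3-C9 was thought to stay the longer of the two since the chlorine and the amide group should meet at that end. The forecaster reasoned that a strongly exothermic step would need only partial bond formation at its transition state. The forecaster concluded that an uneven but not extreme geometry would make the transition state central.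

The optimised saddle point has a single imaginary frequency of 482i cm-1, and the path runs in one stage. At the chlorine-bearing carbon, the same structure has C3-C9 measuring 2.53 Å at the transition state. The forecast of 2.45 Å for C3-C9 came out 0.08 Å too short, which counts as a hit. At the opposite end of the diene, the structure has C5-C1 measuring 2.01 Å. The forecast of 2.15 Å for C5-C1 came out 0.14 Å too long, which counts as a hit. The product structure then has C3-C9 measuring 1.55 Å at the product end of the path and C5-C1 measuring 1.54 Å.

By bond order is meant the Wiberg bond order in the IAO basis, by charge the IAO charge, at B3LYP-D3(BJ)/def2-SVP. In those terms the saddle point has C3-C9 with a bond order of 0.21 at the transition state and C5-C1 with a bond order of 0.44. Within partner A it has C6-C7 with a bond order of 1.38, C3-C6 with a bond order of 1.48 and C7-C5 with a bond order of 1.39. Within partner B stands C9-C1 with a bond order of 2.39. How far have the two forming bonds travelled? C3-C9 has covered 22% of the way to its product bond order, and C5-C1 has covered 45% of the way to its product bond order. The two forming bonds have made 33% of their change in bond order on average, and the pair shows a synchronicity of 0.66 at the transition state. The blind forecast that the transition state would be central does not hold: this is an early transition state. As to the two new bonds, along the path C5-C1 changes before C3-C9, and of the stretching of the two forming bonds in the imaginary mode, C5-C1 makes up 80%.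

Electron flow between the partners comes next. The gap from the HOMO of partner A to the LUMO of partner B at B3LYP-D3(BJ)/def2-SVP, 5.1 eV, is smaller than the gap from the HOMO of partner B to the LUMO of partner A at B3LYP-D3(BJ)/def2-SVP, 5.9 eV. Partner A has given up 0.11 e of charge at the transition state, and partner B has taken up 0.11 e of charge at the transition state.

Now the energies. The setting, unless another is named: electronic energy, M06-2X/def2-TZVP//B3LYP-D3(BJ)/def2-SVP, the gas phase, with a barrier measured from the separated molecules. For the overall step the calculation gives a -32.9 kcal/mol reaction energy at M06-2X/def2-TZVP//B3LYP-D3(BJ)/def2-SVP in the gas phase, in electronic energy, between the separate, relaxed molecules of the two sides. The saddle point itself divides into distortion and interaction: the 15.3 kcal/mol of electronic energy to distort partner A, the 10.3 kcal/mol of electronic energy to distort partner B and the electronic interaction energy of -16.2 kcal/mol between them add up to the barrier of 9.4 kcal/mol in electronic energy above the separated molecules at B3LYP-D3(BJ)/def2-SVP in the gas phase. For the climb to the saddle point, the calculation arrives at a 16.2 kcal/mol barrier at M06-2X/def2-TZVP//B3LYP-D3(BJ)/def2-SVP in the gas phase, in electronic energy, above the separated molecules. The blind forecast of 20.5 kcal/mol for the barrier in electronic energy above the separated molecules at M06-2X/def2-TZVP//B3LYP-D3(BJ)/def2-SVP in the gas phase came out 4.3 kcal/mol too high.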